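Two bonds to make in `N#Cc1cccc([N:4]=[N+:8]=[N-:5])c1.FC(F)(F)OC[C:6]#[CH:1]>>N#Cc1cccc(-[n:4]2[n:8][n:5][cH:1][c:6]2COC(F)(F)F)c1`: N4-C6 and N5-C1. Nothing has to be broken outright; every atom of both partners turns up again on the right.

Reading the left side: the azide `N#Cc1cccc([N:4]=[N+:8]=[N-:5])c1` hangs on a benzene ring through N4, with the cyano group meta to it. N8 is the central nitrogen, formally plus, and N5 the terminal one, formally minus. The alkyne `[CH:1]#[C:6]COC(F)(F)F` has C1 as its terminal carbon, still carrying its hydrogen, and C6 as the inner carbon, which bears a methylene, then an oxygen, then the trifluoromethyl group. So N4, the nitrogen with the benzene ring on it, goes to C6, the carbon with the side chain, and the bare ends N5 and C1 pair up. N8 gets no new partner.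

Also worth tracking: N8-N5, drawn double in the azide, and C6-C1, drawn triple in the alkyne. Both stay as ring bonds on the right. The product `N#Cc1cccc(-n2nncc2COC(F)(F)F)c1` has a new five-membered ring made of three nitrogens and two carbons, with the benzene ring and the side chain on neighbouring ring atoms. The cyano group comes through as drawn on the left.

The step drawn here, read from left to right, is a 1,3-dipolar cycloaddition of an azide to an alkyne.

Conventions, so I don't mix them up later: unless something else is named, barriers are counted from the complex of the two partners and given in electronic energy, in the gas phase, at B3LYP-D3(BJ)/def2-SVP. Likewise, by bond order is meant the Wiberg bond order in the IAO basis, by charge the IAO charge.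

How high is the climb to close N4-C6 and N5-C1? The calculation gives a barrier of 19.6 kcal/mol at B3LYP-D3(BJ)/def2-SVP in the gas phase, in electronic energy, above the complex of the two partners. Beside it stands a barrier of 23.8 kcal/mol at ωB97M-V/def2-TZVP//B3LYP-D3(BJ)/def2-SVP in the gas phase, in electronic energy, above the complex of the two partners.

Where does the transition state lie? The transition state is reached at 30% of the stretch of the path in which the bonds change. Checking N4-C6 and N5-C1 at that spot: 30% of the way along the stretch of the path in which the bonds change, the electronic energy at B3LYP-D3(BJ)/def2-SVP in the gas phase lies 19.6 kcal/mol above the complex of the two partners; N4-C6 measures 2.27 Å (bond order 0.25), N5-C1 measures 2.06 Å (0.35).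

How far have N4-C6 and N5-C1 come in bond order at the transition state? At the transition state the two forming bonds stand, on average, at 23% of their change in bond order; under 40% counts as early and over 60% as late, so it is early; the per cent of the stretch measures something else, the place on the way. The path has a single stage.

Next stop, N4-C6 and N5-C1 again: 74% of the way along the stretch of the path in which the bonds change, the electronic energy at B3LYP-D3(BJ)/def2-SVP in the gas phase lies 17.1 kcal/mol below the complex of the two partners; N4-C6 measures 1.82 Å (bond order 0.83), N5-C1 measures 1.49 Å (1.09).

The point at 74% of that stretch is not the path's end: its energy stands 45.8 kcal/mol above the minimum at the product end of the path. Overall the step has a -62.9 kcal/mol reaction energy at B3LYP-D3(BJ)/def2-SVP in the gas phase, in electronic energy, between the minima at the two ends of the path.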